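`C[n:1]1[n:8][n:4][c:9](-c2ccccc2C2OCCO2)[n:3]1`

In the five-membered ring of the reactant, N1 carries the methyl group and C9 carries an aryl ring, and the ortho position of that aryl ring bears a cyclic acetal. N3 stands between N1 and C9, while N8 and N4 complete the ring. The step as drawn is `C[n:1]1[n:8][n:4][c:9](-c2ccccc2C2OCCO2)[n:3]1>>C[N-:1][N+:3]#[C:9]c1ccccc1C1OCCO1.[N:8]#[N:4]`. As drawn, from left to right, this step is a loss of dinitrogen from a 2,5-disubstituted tetrazole to a nitrile imine. Two ring bonds break, C9-N4 and N1-N8, and the unit of N8 and N4 leaves as dinitrogen. In the other product, C9 is drawn triply bound to N3, N3 bears a formal positive charge, and N1 bears a formal negative charge, with the methyl group and the aryl ring still in their places. From these structures alone, the forecaster reasoned that the stabilization of the aromatic ring had to be sacrificed in the transition state. The strong triple bond of the departing dinitrogen would pay that sacrifice back only afterwards. The aryl group on C9 should conjugate with the developing nitrile imine and should lower the barrier somewhat. The methyl group on N1 was expected to act as a mild donor toward the anionic end of the dipole. The ortho acetal was expected to remain a spectator. For the overall energy, the forecaster argued that the lost ring and the high-energy dipole would outweigh the very stable dinitrogen. The step should therefore be uphill in electronic energy. The first question is how high the saddle point stands. The level is ωB97M-V/def2-TZVP//B3LYP-D3(BJ)/def2-SVP in the gas phase and the energies are given in electronic energy, unless something else is named; a barrier is counted from the reactant at its lowest located minimum. The climb to the saddle point is a barrier in electronic energy above the reactant at its lowest located minimum at ωB97M-V/def2-TZVP//B3LYP-D3(BJ)/def2-SVP in the gas phase that comes to 50.4 kcal/mol. The blind forecast of 38.0 kcal/mol for the barrier in electronic energy above the reactant at its lowest located minimum at ωB97M-V/def2-TZVP//B3LYP-D3(BJ)/def2-SVP in the gas phase came out 12.4 kcal/mol too low. The count has a second possible zero, and that zero gives a barrier in electronic energy above the minimum at the reactant end of the path at ωB97M-V/def2-TZVP//B3LYP-D3(BJ)/def2-SVP in the gas phase that comes to 50.4 kcal/mol. The level of theory comes next. With the saddle point and the minima on both sides kept as optimised at B3LYP-D3(BJ)/def2-SVP, the barrier in electronic energy above the reactant at its lowest located minimum in the gas phase comes to 42.5 kcal/mol at B3LYP-D3(BJ)/def2-SVP, 41.2 kcal/mol at B3LYP-D3(BJ)/6-31G(d), 51.1 kcal/mol at M06-2X/6-31G(d) and 50.4 kcal/mol at ωB97M-V/def2-TZVP. Two of the other levels can be set against the one that produced the geometries. Set against B3LYP-D3(BJ)/def2-SVP, B3LYP-D3(BJ)/6-31G(d)//B3LYP-D3(BJ)/def2-SVP lowers the barrier, counted from the reactant at its lowest located minimum, by 1.3 kcal/mol, both in electronic energy in the gas phase. In the same way, set against B3LYP-D3(BJ)/def2-SVP, M06-2X/6-31G(d)//B3LYP-D3(BJ)/def2-SVP raises the barrier, counted from the reactant at its lowest located minimum, by 8.6 kcal/mol, both in electronic energy in the gas phase. Where the step leads is the last question. The path ends with a reaction energy in electronic energy between the minima at the two ends of the path at ωB97M-V/def2-TZVP//B3LYP-D3(BJ)/def2-SVP in the gas phase that comes to 23.8 kcal/mol. The calculation also holds a reaction energy in electronic energy between the minima at the two ends of the path at B3LYP-D3(BJ)/def2-SVP in the gas phase that comes to 21.5 kcal/mol. The two sides show a reaction energy in electronic energy between the separate, relaxed molecules of the two sides at ωB97M-V/def2-TZVP//B3LYP-D3(BJ)/def2-SVP in the gas phase that comes to 25.6 kcal/mol. The blind forecast of 12.0 kcal/mol for the reaction energy in electronic energy between the separate, relaxed molecules of the two sides at ωB97M-V/def2-TZVP//B3LYP-D3(BJ)/def2-SVP in the gas phase came out 13.6 kcal/mol too low.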